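`CS[C:5](=[S:8])[O:2][CH2:7][CH2:3]c1ccco1`

Six atoms make up the ring in which the bonds change at the transition state: H3, S8, C5, O2, C7 and C3. The reaction as drawn is `CS[C:5](=[S:8])[O:2][CH2:7][CH2:3]c1ccco1>>CS[C:5]([SH:8])=[O:2].c1coc([CH:3]=[CH2:7])c1`. The step drawn here, read from left to right, is a Chugaev elimination.

Walk round the ring in the reactant `CS[C:5](=[S:8])[O:2][CH2:7][CH2:3]c1ccco1`. C5 is the carbon of the thiocarbonyl group: it holds S8 by a double bond, O2 by a single bond, and a second sulfur atom that carries a methyl group. O2 is bonded to the methylene carbon C7. C7 is bonded to C3, and C3 carries H3, a second hydrogen and the furan ring, joined at the ring carbon next to the ring oxygen. In the drawing H3 and S8 share no bond, and H3-S8 is the one bond that forms.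

Reading from left to right, H3-C3 and C7-O2 break. C3-C7 rises to a double bond, O2-C5 rises to a double bond, and C5-S8 drops to a single bond. The right side holds two molecules. One is `[CH2:7]=[CH:3]c1ccco1`, in which C3 and C7 make up a vinyl group on the furan ring. The other is `CS[C:5](=[O:2])[SH:8]`, in which C5 carries O2 by a double bond, the sulfur with its methyl group, and S8 with the former H3 on it. O2 and S8 stay bonded to C5 on both sides of the arrow, and the methyl group stays on its sulfur atom.

From here on, energies are given in electronic energy at B3LYP-D3(BJ)/def2-SVP in the gas phase, unless something else is named, and a barrier is counted from the minimum at the reactant end of the path. The bond orders are of Wiberg's kind, in the IAO basis and the charges are IAO charges. The atoms to watch are H3, S8, C3, C7 and O2. At 1% of the stretch of the path in which the bonds change the electronic energy at B3LYP-D3(BJ)/def2-SVP in the gas phase is 19.4 kcal/mol above the minimum at the reactant end of the path, with H3-S8 at 2.23 Å (bond order 0.05), H3-C3 at 1.10 Å (0.87), C7-O2 at 1.54 Å (0.85).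

Where does the transition state lie? The transition state comes at 53% of the stretch of the path in which the bonds change. Judged by how far the bond changes have come at the transition state, 47% on average (under 40% early, over 60% late), the transition state is central; the per cent of the stretch says where it lies on the way, which is another measure. The path runs in one stage.

How high is the climb to that point? The path carries a barrier of 39.4 kcal/mol in electronic energy above the minimum at the reactant end of the path at B3LYP-D3(BJ)/def2-SVP in the gas phase. Beside it stands a barrier of 45.2 kcal/mol in electronic energy above the minimum at the reactant end of the path at ωB97M-V/def2-TZVP//B3LYP-D3(BJ)/def2-SVP in the gas phase.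

How do H3-S8, H3-C3 and C7-O2 stand at the close of the stretch in which they change? At 100% of the stretch of the path in which the bonds change the electronic energy at B3LYP-D3(BJ)/def2-SVP in the gas phase is 20.8 kcal/mol above the minimum at the reactant end of the path, with H3-S8 at 1.35 Å (bond order 0.91), H3-C3 at 1.94 Å (0.05), C7-O2 at 2.30 Å (0.06). At 100% of that stretch the path is not yet at its end: the energy there lies 17.6 kcal/mol above the minimum at the product end of the path. The calculation gives a reaction energy in electronic energy between the minima at the two ends of the path at B3LYP-D3(BJ)/def2-SVP in the gas phase that comes to 3.2 kcal/mol.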